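`COC[N+:2]([BH-:1](C)C)=[C:7](C)C`

What stays the same in both reactions: a nitrogen, N2, double-bonded to C7, which carries two methyl groups, and singly bonded to a boron, B1, which carries two methyl groups and the hydrogen H1. N2 has a formal plus charge and B1 a formal minus. Here is the step as drawn for the methoxymethyl member: `COC[N+:2]([BH-:1](C)C)=[C:7](C)C>>COC[N:2]([B:1](C)C)[CH:7](C)C`. H1 travels from B1 to C7: H1-C7 forms, B1-H1 breaks, C7-N2 drops to a single bond, and both formal charges vanish.

What changes is the third group on N2. The partner reactant is `CC(=O)OC[N+:2]([BH-:1](C)C)=[C:7](C)C`, with acetoxymethyl where the other has methoxymethyl. N2 is the atom between B1 and C7, so the swap stands next to both atoms that trade H1. N2 keeps all three of its neighbours as drawn, and the varied group holds none of the bonds that form or break.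

Open questions for my later self. Does the swap move the barrier, and which way? Do the two transition states differ at H1? Where does each step end?

Barrier to begin with. Unless something else is named, an energy here is an electronic energy at ωB97M-V/def2-TZVP on geometries from B3LYP-D3(BJ)/def2-SVP in the gas phase, and a barrier is counted from the reactant at its lowest located minimum. In the calculation, from the methoxymethyl member to the acetoxymethyl member the barrier in electronic energy above the reactant at its lowest located minimum at ωB97M-V/def2-TZVP//B3LYP-D3(BJ)/def2-SVP in the gas phase goes down by 1.7 kcal/mol, from 23.8 kcal/mol to 22.1 kcal/mol.

Now the two saddle points side by side. The bond orders are of Wiberg's kind, in the IAO basis and the charges are IAO charges, at B3LYP-D3(BJ)/def2-SVP. Take H1-C7 and then B1-H1: how far has each bond come in each member, and what charge sits on B1, H1 and C7? The two members are about the same in the share of its change in bond order that H1-C7 has made, the share of its change in bond order that B1-H1 has made, the charge on B1, the charge on H1 and the charge on C7, all at the transition state. And where on the path do the saddle points sit? Computed for this pair, the transition state is early in both members.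

Then the ends of the two paths, the neutral products `COC[N:2]([B:1](C)C)[CH:7](C)C` and `C[B:1](C)[N:2](COC(C)=O)[CH:7](C)C`, where boron and nitrogen stay bonded and the former H1 sits on C7. For these two, the reaction energy in electronic energy between the reactant and the product, each at its lowest located minimum at ωB97M-V/def2-TZVP//B3LYP-D3(BJ)/def2-SVP in the gas phase for the methoxymethyl member, -32.1 kcal/mol, and that for the acetoxymethyl member, -32.8 kcal/mol, are about the same.

One last check for rereading: the barriers again, this time from the method that produced the geometries. There the calculation has it that the barrier in electronic energy above the reactant at its lowest located minimum at B3LYP-D3(BJ)/def2-SVP in the gas phase for the acetoxymethyl member, 22.7 kcal/mol, is lower than that for the methoxymethyl member, 23.9 kcal/mol.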